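`C1CCC(=[S:8])C1.C1CC1[C:2](=[O:6])[O:9][OH:5]`

Start with what sits on the reacting atoms. The sulfur S8 is joined by a double bond to a carbon of a five-membered ring of carbons, and that carbon has a ring methylene group on each side. In the other molecule, C2 carries a cyclopropane ring, the carbonyl oxygen O6 and the oxygen O9; O9 is bound to O5, and O5 bears the hydrogen H5. The reaction as drawn is `C1CCC(=[S:8])C1.C1CC1[C:2](=[O:6])[O:9][OH:5]>>C1CCC(=[S:8]=[O:5])C1.C1CC1[C:2]([OH:6])=[O:9]`.

The step drawn here, read from left to right, is an oxidation of a thiocarbonyl compound at sulfur to a sulfine (a thiocarbonyl oxide) by a peracid.

What must change? S8-O5 forms and H5-O6 forms, while O5-H5 breaks and O5-O9 breaks. As drawn, C2-O6 drops to a single bond and O9-C2 rises to a double bond.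

Where do the structures come from? The saddle point and the minima on both sides were optimised at B3LYP-D3(BJ)/def2-SVP, and every other level here is a single point on those geometries. What, then, has to be known? How high is the barrier, and how far does that number differ from level to level? Unless something else is named, an energy here is an electronic energy at B3LYP-D3(BJ)/def2-SVP in the gas phase and a barrier is counted from the separated molecules.

Begin with the shifts, each counted from the geometry's own level. What does a different functional on the same basis set do? In electronic energy in the gas phase, the change from B3LYP-D3(BJ)/def2-SVP to PBE0-D3(BJ)/def2-SVP//B3LYP-D3(BJ)/def2-SVP raises the barrier, counted from the separated molecules, by 3.9 kcal/mol. And that same functional on a second basis set? In electronic energy in the gas phase, the change from B3LYP-D3(BJ)/def2-SVP to PBE0-D3(BJ)/def2-TZVP//B3LYP-D3(BJ)/def2-SVP raises the barrier, counted from the separated molecules, by 4.5 kcal/mol. What of a third functional, back on the basis set of the geometry? In electronic energy in the gas phase, the change from B3LYP-D3(BJ)/def2-SVP to ωB97X-D/def2-SVP//B3LYP-D3(BJ)/def2-SVP raises the barrier, counted from the separated molecules, by 10.7 kcal/mol. And this third functional on another basis set? In electronic energy in the gas phase, the change from B3LYP-D3(BJ)/def2-SVP to ωB97X-D/6-311+G(d,p)//B3LYP-D3(BJ)/def2-SVP raises the barrier, counted from the separated molecules, by 8.9 kcal/mol.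

Those are differences; a sceptic also wants the barriers themselves. The calculation starts from a barrier that comes to 4.8 kcal/mol above the separated molecules, in electronic energy at B3LYP-D3(BJ)/def2-SVP in the gas phase. Next, in the same order, stands a barrier that comes to 8.7 kcal/mol above the separated molecules, in electronic energy at PBE0-D3(BJ)/def2-SVP//B3LYP-D3(BJ)/def2-SVP in the gas phase. After it stands a barrier that comes to 9.3 kcal/mol above the separated molecules, in electronic energy at PBE0-D3(BJ)/def2-TZVP//B3LYP-D3(BJ)/def2-SVP in the gas phase. The third entry is a barrier that comes to 15.5 kcal/mol above the separated molecules, in electronic energy at ωB97X-D/def2-SVP//B3LYP-D3(BJ)/def2-SVP in the gas phase. The series closes with a barrier that comes to 13.7 kcal/mol above the separated molecules, in electronic energy at ωB97X-D/6-311+G(d,p)//B3LYP-D3(BJ)/def2-SVP in the gas phase.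

What about the two ends of the step? How far does the reaction energy differ from level to level? The computed series opens with a -36.7 kcal/mol reaction energy between the separate, relaxed molecules of the two sides, in electronic energy at B3LYP-D3(BJ)/def2-SVP in the gas phase. Next stands a -37.7 kcal/mol reaction energy between the separate, relaxed molecules of the two sides, in electronic energy at PBE0-D3(BJ)/def2-SVP//B3LYP-D3(BJ)/def2-SVP in the gas phase. After it stands a -50.2 kcal/mol reaction energy between the separate, relaxed molecules of the two sides, in electronic energy at PBE0-D3(BJ)/def2-TZVP//B3LYP-D3(BJ)/def2-SVP in the gas phase. The third entry is a -36.7 kcal/mol reaction energy between the separate, relaxed molecules of the two sides, in electronic energy at ωB97X-D/def2-SVP//B3LYP-D3(BJ)/def2-SVP in the gas phase. The series closes with a -38.9 kcal/mol reaction energy between the separate, relaxed molecules of the two sides, in electronic energy at ωB97X-D/6-311+G(d,p)//B3LYP-D3(BJ)/def2-SVP in the gas phase. Outside that comparison, ωB97M-V/def2-TZVP, which benchmarks usually find more accurate, gives this step a reaction energy of -48.2 kcal/mol on the same geometries.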